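Groups at the reacting atoms, read off the drawing `O=[c:9]1[o:2][c:7](-c2ccccc2)[n:1][n:8]1-c1ccc(Br)cc1>>O=[C:9]=[O:2].Brc1ccc([N-:8][N+:1]#[C:7]c2ccccc2)cc1`: a phenyl group on C7, a phenyl ring on N8 with bromine para to the nitrogen, and an exocyclic oxygen double-bonded to C9. N1 and O2 carry no substituent. As drawn, from left to right, this step is a loss of carbon dioxide from a 1,3,4-oxadiazol-2(3H)-one to a nitrile imine.

The reactant is a neutral five-membered ring, with C9, O2, C7, N1 and N8 in that order, closed by the bond from N8 to C9. C9 is a carbonyl carbon with O2 on one side and N8 on the other. C7 has O2 on one side and N1 on the other, and in a Kekulé drawing C7-N1 is the ring's double bond. N1 and N8 share a single bond.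

Two bonds break, C7-O2 and N8-C9, and they cut the ring into two fragments. One fragment holds C9, O2 and the exocyclic oxygen: this is carbon dioxide, and C9-O2 rises to a double bond. The other fragment is an open chain of C7, N1 and N8, the nitrile imine. C7-N1 rises to a triple bond there. N1 bears a formal positive charge and its neighbour N8 a formal negative charge, and the molecule is neutral overall. C7 ends up bonded to N1 and its phenyl group alone.

Nothing was optimised in a solvent model: the gas-phase geometries are kept, and the energy in such a model is computed on them as they are; the zero of every barrier is the reactant at its lowest located minimum; the level is B3LYP-D3(BJ)/def2-SVP throughout, and the kind of energy is electronic. For this step a barrier of 53.3 kcal/mol in the gas phase stands beside one of 51.9 kcal/mol in a conductor-like polarizable continuum model of toluene; the shift with the change of medium is -1.4 kcal/mol. With 111 steps of this class counted, the same change of medium shifts the barrier by -2.1 kcal/mol in the median, and by -2.8 kcal/mol to -1.4 kcal/mol in eight of ten; this step is one of the counted; it lies at the upper edge of that span. As for a further step of this class, take 2.1 kcal/mol off its barrier in the gas phase to estimate the one in the conductor-like model of toluene, plus or minus 0.7 kcal/mol, the span's greatest distance from the median; the margin tells how well the one medium's barrier can stand in for the other's, nothing on the continuum model's accuracy. With this step's own numbers the rule reads 53.3 kcal/mol less 2.1 kcal/mol, or 51.2 kcal/mol; computed in the conductor-like model of toluene, the barrier is 51.9 kcal/mol, a distance of 0.7 kcal/mol, inside the margin; without the 2.1 kcal/mol of the rule the gap is 1.4 kcal/mol.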